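Start from the drawn structures. The hydrogen member is the open diene `[CH2:5]=[CH:2]/[CH:7]=[C:6](\C)N`, and the methyl member is `[CH2:5]=[CH:2]/[C:7](C)=[C:6](\C)N`. In each, C6 carries an amino group and a methyl group, and C5 is the free methylene end. The chain runs C6, C7, C2, C5. Ring closure means that C6-C5 forms, which gives a ring of four atoms. C6-C7 drops to a single bond, C7-C2 rises to a double bond, and C2-C5 drops to a single bond. The labelled reaction for the hydrogen member is `C/[C:6](N)=[CH:7]\[CH:2]=[CH2:5]>>C[C@:6]1(N)[CH2:5][CH:2]=[CH:7]1`.

The one change sits on C7, which bears either a hydrogen or a methyl group. C7 is joined directly to C6, one end of the new bond, and takes no part in that new bond itself.

The forecaster reasoned that a methyl group on C7 would stabilise the ring double bond growing between C7 and C2. It reasoned that part of this help should already be felt at the transition state. The forecaster argued that the extra methyl group and its neighbours on C6 would press on each other in the open diene. It expected the substituents to spread apart as the ring closes, which should release some of that pressure on the way up. The forecaster judged that both effects would stay small, since the group is not on a bond-forming atom. The methyl member was expected to close with the easier climb.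

For the energies, barriers are counted from the minimum at the reactant end of the path; unless something else is named they are given in electronic energy, in the gas phase, at ωB97M-V/def2-TZVP//B3LYP-D3(BJ)/def2-SVP. On the two barriers: the blind forecast that the methyl member would have the lower barrier holds: the barrier in electronic energy above the minimum at the reactant end of the path at ωB97M-V/def2-TZVP//B3LYP-D3(BJ)/def2-SVP in the gas phase for the hydrogen member, 39.4 kcal/mol, is higher than that for the methyl member, 37.9 kcal/mol. The calculation finds that the barrier in electronic energy above the minimum at the reactant end of the path at ωB97M-V/def2-TZVP//B3LYP-D3(BJ)/def2-SVP in the gas phase of the methyl member lies 1.5 kcal/mol below that of the hydrogen member. On the size of the gap: the blind forecast of 1.5 kcal/mol for the gap by which the methyl member would lie below the other, both barriers taken in electronic energy above the minimum at the reactant end of the path at ωB97M-V/def2-TZVP//B3LYP-D3(BJ)/def2-SVP in the gas phase, came out exactly right, which counts as a hit.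

Now the transition states themselves. The bond to ask about is the new one, and the calculation finds that C6-C5 at the transition state of the hydrogen member, 2.18 Å, and that bond at the transition state of the methyl member, 2.20 Å, are about the same. As for the place of the saddle point along the path, the transition state is central in both members.

Next comes the end of the step, where the calculation finds that the reaction energy in electronic energy between the minima at the two ends of the path at ωB97M-V/def2-TZVP//B3LYP-D3(BJ)/def2-SVP in the gas phase for the hydrogen member, 11.5 kcal/mol, is higher than that for the methyl member, 6.9 kcal/mol.

The geometry's own method can be asked too, one member at a time. For the parent diene the calculation gives a 39.8 kcal/mol barrier in electronic energy above the minimum at the reactant end of the path at B3LYP-D3(BJ)/def2-SVP in the gas phase for the hydrogen member. For the substituted diene it gives a 37.0 kcal/mol barrier in electronic energy above the minimum at the reactant end of the path at B3LYP-D3(BJ)/def2-SVP in the gas phase for the methyl member.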